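Which bonds change between the labelled atoms in the step `[N-:4]=[N+:9]=[O:8].C[C:7]#[C:1]c1ccccc1Cl>>C[c:7]1[o:8][n:9][n:4][c:1]1-c1ccccc1Cl`, and how high is its barrier?

On the alkyne, C7 carries a methyl group, and C1 carries a benzene ring with a chlorine atom on the ring carbon next to the point of attachment. A triple bond joins C7 and C1. The other molecule is an open chain of three atoms: N9 stands in the middle with a formal positive charge, N4 stands at one end with a formal negative charge, and O8 stands at the other end with no formal charge. Double bonds link N9 to each end. The step drawn here, read from left to right, is a 1,3-dipolar cycloaddition of nitrous oxide to an alkyne.

Two bonds form, O8-C7 and N4-C1, and they close a ring of five atoms, which is what is new in the product. In that ring C7 bears O8 and the methyl group, while C1 bears N4 and the chlorinated benzene ring. O8-N9 drops to a single bond. C7-C1, a triple bond in the alkyne, is a ring bond in the product, and N4 and N9 carry no formal charge there.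

The class here is one where two molecules meet at the saddle point; the barriers stand above the separated molecules, and B3LYP-D3(BJ)/def2-SVP, gas phase, supplied energies, geometries and harmonic frequencies. Zero-point energy is what a molecule's vibrations keep at absolute zero; a barrier takes in its change from starting point to saddle point. In electronic energy the barrier is 25.6 kcal/mol, with zero-point energy 26.1 kcal/mol: this step's correction comes to +0.5 kcal/mol. 119 steps of the class are counted: their median correction is +0.6 kcal/mol, and four of five run from +0.5 kcal/mol to +0.7 kcal/mol; this step's correction lies at the lower end of that range. An estimate for a further step of the class: its electronic barrier and 0.6 kcal/mol on top, give or take 0.1 kcal/mol; at least four counted steps in five bear that out. Tried on this step: 25.6 kcal/mol and 0.6 kcal/mol add up to 26.2 kcal/mol; the calculation gives 26.1 kcal/mol: 0.1 kcal/mol off, inside the margin.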